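The bonds to be made and broken are read from the labels of the reaction as drawn: `COC(=O)C[CH2:3][C:1](=O)[N:2]=[N+:7]=[N-:4]>>COC(=O)C[CH2:3][N:2]=[C:1]=O.[N:7]#[N:4]`. As drawn, from left to right, this step is a Curtius rearrangement. C3-N2 is the one new bond, and C3-C1 and N2-N7 are the two that are lost. The left side holds a single molecule, `COC(=O)C[CH2:3][C:1](=O)[N:2]=[N+:7]=[N-:4]`, an acyl azide whose chain ends at its far terminus in a methyl ester. C3 is a methylene carbon, and a second methylene unit links it to the ester carbonyl carbon. C1 is the carbonyl carbon of the acyl azide, and the azide is attached to it through N2. The azide is a chain of three nitrogen atoms, N2, N7 and N4, drawn with a formal positive charge on N7 and a formal negative charge on N4; these two charges cancel, and the molecule is neutral overall. The right side holds two molecules. The first, `COC(=O)C[CH2:3][N:2]=[C:1]=O`, is an isocyanate in which N2 stands between C3 and C1. C1-N2, drawn single in the azide, rises to a double bond. The second, `[N:7]#[N:4]`, is dinitrogen, made up of N7 and N4, with N7-N4 drawn as a triple bond where the azide has a double bond. Neither product carries a formal charge. Geometries, harmonic frequencies and energies are all computed at B3LYP-D3(BJ)/def2-SVP in the gas phase; in this class one molecule becomes two; each reaction energy is the difference between the separate, relaxed molecules of the two sides: what the product side has, less what the reactant side has; each species counts as an ideal gas at 1 atm, 298.15 K. This step has an electronic reaction energy of -42.5 kcal/mol; in free energy it stands at -54.5 kcal/mol: a correction of -12.0 kcal/mol. One molecule ends as two, so vibration has turned into free motion: the entropy term alone comes to -10.7 kcal/mol; the remaining -1.3 kcal/mol of the correction comes from zero-point energy and thermal enthalpy. Over all 8,144 computed steps in which one molecule becomes two, whatever their class, none larger than 24 non-hydrogen atoms, the median correction is -15.1 kcal/mol, four in five from -17.1 kcal/mol to -13.3 kcal/mol; where no class is known, take 15.1 kcal/mol off the electronic reaction energy and keep a margin of 2.0 kcal/mol. That margin comes from the steps counted, most of which lose a small molecule, and does not hold for every class: many steps that split a molecule take off about 18 kcal/mol. Set apart as this class, 224 counted steps show a median correction of -12.7 kcal/mol, with -13.3 kcal/mol to -12.0 kcal/mol for four in five; the step told here stands at the upper end of that range. For a further step of the class: take 12.7 kcal/mol off its electronic reaction energy to obtain the one in free energy; margin 0.7 kcal/mol (how far that range reaches from its median); a margin here is on the correction alone, not on the reaction energy's own accuracy. The coarser rule, worked on this step, gives -57.6 kcal/mol where the calculation has -54.5 kcal/mol: 3.1 kcal/mol apart, outside the coarser rule's margin of 2.0 kcal/mol. With the class known, -42.5 kcal/mol less 12.7 kcal/mol comes to -55.2 kcal/mol, which leaves 0.7 kcal/mol to the computed -54.5 kcal/mol, inside the class's margin of 0.7 kcal/mol; the nearer estimate is the class's. On the same geometries the more reliable ωB97M-V/def2-TZVP gives this step an electronic reaction energy of -51.3 kcal/mol.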